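How high is the barrier for this step? I have one drawing and I want one figure, and I begin by reading the drawing slowly. Here is the step: `[CuH:3]<-1(<-[CH2:2]=[CH:5]1CN(CC=C)C(C(Cl)(Cl)Cl)=O)<-[C:4]1N(C=CN1c1c(C)cccc1C)c1c(cccc1C)C>>[Cu:3](<-[C:4]1N(C=CN1c1c(cccc1C)C)c1c(C)cccc1C)[C@H:5]([CH3:2])CN(CC=C)C(=O)C(Cl)(Cl)Cl`. Behind both geometries and energies stands OrbMol v2 (a neural network potential); OrbMol v2 approximates ωB97M-V/def2-TZVPD, and a small network taught at that level on like steps corrected energies and geometries alike. First, the metal. Arrows in the drawing mark atoms through which ligands lend electrons to the metal, and arrows from neighbouring carbons stand together for one side-on hold. I look at what surrounds Cu3. At the start Cu3 bears a dixylyl imidazolylidene carbene. C4 is the carbene carbon, bonded to both ring nitrogens. Cu3 also carries H3, a hydride, and it holds C2 and C5 together as the alkene. C2 is the terminal methylene carbon. C5 is the inner alkene carbon, and it bears a methylene group on an amide nitrogen. That nitrogen also carries an allyl group and a trichloroacetyl group.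

Now I ask what happens on the metal. The step is the shift of a hydride from copper to the end carbon of a bound alkene. I write down the labels I must watch. By the drawing, C2-H3 forms, and Cu3-H3 and Cu3-C2 break. In the end drawing Cu3 sits on C5, which has become a stereocentre, and C2 is a methyl group. C5 keeps the side chain with the amide. Cu3 stays on C4 as well.

Some matters stay open. Which end of the alkene takes the metal, and who decided that? The direction of addition was set by the drawing and not found by the calculation, and the direction with Cu3 on C2 is not covered here. Does the other allyl group get a turn? No other reactive group of the molecule was tested. And which spin state do I carry along? The complex was taken as a singlet at all three points.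

Now I let the lengths speak, one pair of atoms after another. Before the step Cu3-H3 is 1.57 Å, at the saddle point 1.61 Å. Cu3-C2 reads 2.01 Å at the saddle, against 2.02 Å before the step and 2.92 Å after the step. The alkene unit comes next in my notes. C5-C2 is 1.38 Å before the step, 1.46 Å at the saddle point and 1.53 Å after the step. Then I track the new bond. At the saddle point C2-H3 is 1.57 Å, after the step 1.09 Å. Last, I check the other partners of the metal. Cu3-C4 is 1.91 Å at the saddle and 1.93 Å after the step. After the step Cu3-C5 stands at 1.95 Å.

Back to my opening question. Gas-phase electronic energy is meant, counted from the first minimum. The step demands a climb of 14.2 kcal/mol to the saddle point. The path began from a single starting conformer. I also want the overall balance. The end lies 18.4 kcal/mol below the start. One caution stays in my notes. Zero-point energy is not part of the electronic energies, and a hydrogen moves in this step.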